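What does the transition state of `CC(C)[C:8]#[N+:5][O-:9].Br[C:4]#[CH:2]>>CC(C)[c:8]1[n:5][o:9][cH:2][c:4]1Br` look like, and how high is the barrier that leads to it?

The forecaster could see the structures, the bonds that change, the level, the medium and what was asked; it could see no number of the calculation. As drawn, from left to right, this step is a 1,3-dipolar cycloaddition of a nitrile oxide to an alkyne. Partner A is `CC(C)[C:8]#[N+:5][O-:9]`, which bears N5, C8 and O9, and partner B is `[CH:2]#[C:4]Br`, which bears C2 and C4. Partner A is drawn with a triple bond between C8 and N5, with the formal positive charge on N5 and the formal negative charge on O9. Partner B is drawn with a triple bond between C2 and C4. An isopropyl group sits on C8 and a bromine sits on C4, while C2 carries the hydrogen. Two bonds form, C8-C4 and O9-C2, so a ring closes. The product `CC(C)[c:8]1[n:5][o:9][cH:2][c:4]1Br` has a ring of five atoms, with the isopropyl group still on C8 and the bromine still on C4.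

From the structures one would expect the highest occupied orbital of partner A to be large on O9, and the lowest unoccupied orbital of partner B should lean toward C2. The forecaster expected the interaction of these two orbitals to dominate. It reasoned that the isopropyl group on C8 and the bromine on C4 would meet on the carbon-carbon side. The forecaster concluded that O9-C2 should be the shorter of the two forming bonds at the transition state, and that C8-C4 should be the longer one. On the barrier, the forecaster reasoned that the bromine should help slightly by lowering the unoccupied orbital of partner B. It argued that the isopropyl group should raise the barrier modestly. The forecaster expected an early transition state because the forming bonds should be long and the triple bonds should be only modestly distorted.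

Now to the calculation, starting with the course of the path. The path runs in one stage. The optimised saddle point has a C8-C4 distance of 2.27 Å at the transition state. The forecast of 2.32 Å for C8-C4 turned out 0.05 Å too long, which counts as a hit. At the oxygen end of the new ring, the same structure has an O9-C2 distance of 2.30 Å. The forecast of 2.18 Å for O9-C2 turned out 0.12 Å too short, which counts as a hit. For scale, the finished ring has a C8-C4 distance of 1.44 Å at the product end of the path and an O9-C2 distance of 1.34 Å.

Charges and bond orders come next, and charges are IAO charges and bond orders are Wiberg bond orders in the IAO basis, at B3LYP-D3(BJ)/def2-SVP. At the oxygen atom the path runs from a charge of -0.39 e on O9 at the reactant end of the path to a charge of -0.31 e on O9 at the transition state. Its partner atom C2 goes from a charge of -0.21 e on C2 at the reactant end of the path to a charge of -0.17 e on C2 at the transition state. For the bonds being made, the saddle point shows C8-C4 with a bond order of 0.25 and O9-C2 with a bond order of 0.21. For the bonds already present in the partners, the same structure shows N5-O9 with a bond order of 1.41, C8-N5 with a bond order of 2.15 and C4-C2 with a bond order of 2.59. At the transition state, C8-C4 and O9-C2 are about equally far along. The two forming bonds have made 19% of their change in bond order on average at the transition state. The blind forecast that the transition state would be early holds: the saddle point is early.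

For the energies, unless the sentence names something else, read every energy as electronic energy at ωB97M-V/def2-TZVP on geometries from B3LYP-D3(BJ)/def2-SVP in the gas phase and every barrier as measured from the complex of the two partners. Over the whole step the calculation gives a reaction energy of -82.4 kcal/mol in electronic energy between the minima at the two ends of the path at ωB97M-V/def2-TZVP//B3LYP-D3(BJ)/def2-SVP in the gas phase. Reaching the saddle point means bending both partners out of their own shapes. The electronic distortion energy of partner B at B3LYP-D3(BJ)/def2-SVP in the gas phase, 8.4 kcal/mol, is smaller than that of partner A, 15.0 kcal/mol. Opposite this distortion stands an electronic interaction energy of -13.7 kcal/mol between the two distorted partners at the transition state at B3LYP-D3(BJ)/def2-SVP in the gas phase. The climb from the free molecules comes out as a barrier of 9.6 kcal/mol in electronic energy above the separated molecules at B3LYP-D3(BJ)/def2-SVP in the gas phase. The step's reference figure is a barrier of 19.1 kcal/mol in electronic energy above the complex of the two partners at ωB97M-V/def2-TZVP//B3LYP-D3(BJ)/def2-SVP in the gas phase. The blind forecast of 14.5 kcal/mol for the barrier in electronic energy above the complex of the two partners at ωB97M-V/def2-TZVP//B3LYP-D3(BJ)/def2-SVP in the gas phase turned out 4.6 kcal/mol too low.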